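The reactant `N[C@@H:7]1[C:4](=O)[C:2](O)=[C:1]1O` is a ring of four carbon atoms. C7 carries the amino group and one hydrogen. C4 is the carbonyl carbon of the ring. C2 and C1 are joined by the ring's double bond, and each of them bears a hydroxy group. In the ring C7 is linked to C4 on one side and to C1 on the other.

Which bonds must change to reach the product `N/[CH:7]=[C:1](\O)[C:2](O)=[C:4]=O`? C7-C4 breaks, and with that the ring is open. C7-C1 rises to a double bond. C2-C1 drops to a single bond. C2-C4 rises to a double bond, so C4 ends as the middle carbon of a ketene, doubly bonded to its oxygen and to C2. The reacting atoms form a ring of four atoms at the transition state.

What would one expect from the structures alone? The forecaster reasoned that the step is an electrocyclic ring opening in which nothing but these bonds changes, so it expected a single transition state and no intermediate. The forecaster argued that the lone pair of the amino group on C7 should help the weakening bond and should stabilise the growing enamine character. It reasoned that this help, with the relief of opening a small ring, should bring the barrier below that of a ring without such groups. The forecaster thought that the barrier should still be felt, because the sigma bond would have to stretch before the twist could deliver conjugation. The forecaster pictured a transition state with the breaking bond lengthened and the new pi system partly built, and it expected that state to be central.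

Now to the path itself, for which two conventions are needed. For the energies, the level is B3LYP-D3(BJ)/def2-SVP in the gas phase and the energies are given in electronic energy, unless something else is named; a barrier is counted from the minimum at the reactant end of the path. As for the bonds, the bond orders are of Wiberg's kind, in the IAO basis.

How many stages does the path have? The blind forecast that the path would run in one stage holds: the path has a single stage.

The bond to watch along it is the one that opens the ring. Look at the middle of the stretch: 50% into the stretch of the path in which the bonds change, the electronic energy at B3LYP-D3(BJ)/def2-SVP in the gas phase stands at 21.7 kcal/mol above the minimum at the reactant end of the path; C7-C4 is 2.09 Å long (bond order 0.49).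

Where does the top of the path lie? On the position of the saddle point, the blind forecast that the transition state would be central does not hold: judged by how far the bond changes have come, the transition state is late.

How high is that top? The calculation gives a barrier of 23.0 kcal/mol in electronic energy above the minimum at the reactant end of the path at B3LYP-D3(BJ)/def2-SVP in the gas phase. On the same geometries, the second method yields a barrier of 28.3 kcal/mol in electronic energy above the minimum at the reactant end of the path at ωB97M-V/def2-TZVP//B3LYP-D3(BJ)/def2-SVP in the gas phase. Concerning the height, the blind forecast of 26.0 kcal/mol for the barrier in electronic energy above the minimum at the reactant end of the path at B3LYP-D3(BJ)/def2-SVP in the gas phase lies 3.0 kcal/mol over the calculated value.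

What remains is the product end, where the thing to look at is the distance between the two carbon atoms that were ring neighbours. There, 99% into the stretch of the path in which the bonds change, the electronic energy at B3LYP-D3(BJ)/def2-SVP in the gas phase stands at 16.7 kcal/mol above the minimum at the reactant end of the path; C7-C4 is 2.64 Å long (bond order 0.10).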